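Student: In this ring contraction, which atom is most positive at the transition state of the three places: the ring carbon that sits between the two ring nitrogens?

Tutor: Here is the reaction as drawn: `N[c:5]1[cH:8][n:9][cH:3][n:2]1N>>N/[C:5]([C@@H:8]1[N:9]=[CH:3]1)=[N:2]\N`. The reactant `N[c:5]1[cH:8][n:9][cH:3][n:2]1N` is a five-membered ring with two amino groups, one on a ring carbon and one on the neighbouring ring nitrogen. The product `N/[C:5]([C@@H:8]1[N:9]=[CH:3]1)=[N:2]\N` has a three-membered ring joined to an open chain that keeps both amino groups. N2-C3 breaks and C3-C8 forms.

The IAO charges on the labelled atoms, at B3LYP-D3(BJ)/def2-SVP, in e, each at the reactant end of the path, at the transition state and at the product end: C8 -0.17, -0.16, -0.07; C5 0.15, 0.23, 0.20; N2 -0.03, -0.23, -0.27; C3 -0.01, 0.17, 0.04; N9 -0.30, -0.41, -0.24.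

C3 is the ring carbon with one hydrogen between the two ring nitrogens, and N9 is the ring nitrogen with no amino group on it; in the calculation, C3 is more positive at the transition state than at either end of the path: by 0.18 e than at the reactant end, by 0.13 e than at the product end; N9 is more negative at the transition state than at either end of the path: by 0.11 e than at the reactant end, by 0.17 e than at the product end. N2 is the ring nitrogen that bears an amino group, and on the way to the transition state N2 has become more negative by 0.20 e: the largest such shift among the labelled atoms. Signs left aside, there is more charge on the labelled atoms at the transition state than at the reactant end of the path or at the product end.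

The Wiberg bond orders (IAO basis, at B3LYP-D3(BJ)/def2-SVP) of the bonds that change, again at the reactant end of the path, the transition state and the product end: C3-C8 0.05, 0.50, 0.98; N2-C3 1.15, 0.68, 0.02; C5-C8 1.48, 1.37, 1.01; C8-N9 1.27, 0.82, 0.89; N2-C5 1.16, 1.17, 1.70; C3-N9 1.61, 1.67, 1.96.

The transition state has a single imaginary frequency of 648i cm-1; of the stretching of the two forming and breaking bonds in that mode C3-C8 makes up the largest share, 93%. Added up over the changing bonds that end at one atom, the Wiberg orders at the reactant end of the path, at the transition state and at the product end come to: C3 (C3-C8, N2-C3 and C3-N9): 2.81, 2.85, 2.96, at the transition state neither lowest nor highest by as much as 0.10; N9 (C8-N9 and C3-N9): 2.88, 2.49, 2.85, lowest at the transition state; N2 (N2-C3 and N2-C5): 2.31, 1.85, 1.72, at the transition state neither lowest nor highest by as much as 0.10. Of every 100 labelled carbon and hydrogen atoms, in the steps computed for this set as this one was, that have two or more changing bonds and are more positive at the transition state than at either end of the path, the sum of these bonds' orders is lowest at the transition state, by 0.10 or more against both ends, in 84, neither lowest nor highest by that much in 15, and highest in 1; C3 is one of the 15 in which it is neither.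

For the passage in which C3 is released from N2 and joined to C8, the computed path has a barrier of 89.9 kcal/mol in electronic energy above the minimum at the reactant end of the path at ωB97M-V/def2-TZVP//B3LYP-D3(BJ)/def2-SVP in the gas phase.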